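The step is drawn as `O=[N+]([O-])c1ccc([C:9]#[N+:4][CH2-:8])cc1.C[N:5]=[CH2:6]>>C[N:5]1[CH2:8][N:4]=[C:9](c2ccc([N+](=O)[O-])cc2)[CH2:6]1`. As drawn, from left to right, this step is a 1,3-dipolar cycloaddition of a nitrile ylide to an imine. In the nitrile ylide, C9 carries a phenyl ring with a nitro group in the para position, and a triple bond links C9 to N4. N4 bears the formal positive charge and is bonded to C9 and C8 alone. C8, at the other end of this chain, is a methylene carbon with two hydrogens and the formal negative charge. In the imine, C6 is a methylene carbon with two hydrogens and a double bond to N5, and N5 carries a methyl group. The reacting atoms of the imine thus bear no aryl group, and of the four reacting atoms across both molecules, C9 alone has a ring attached. Two bonds form, each joining one end of the ylide to one end of the imine: C9-C6 links the aryl-bearing carbon to the imine methylene, and C8-N5 links the ylide methylene to the methyl-bearing nitrogen. C6-N5 drops to a single bond. The new five-membered ring of the product contains N5, C8, N4, C9 and C6. In it, C9 bears the aryl group, C6 and a double bond to N4, while N5 bears its methyl group, C6 and C8. Electronic energies in the gas phase, barriers from the separated molecules; both levels on geometries from B3LYP-D3(BJ)/def2-SVP. This step's barrier reads 5.9 kcal/mol at M06-2X/def2-TZVP and 4.9 kcal/mol at ωB97M-V/def2-TZVP, a move by -1.0 kcal/mol. Over 30 steps of the class, computed alike, that change has a median of -0.4 kcal/mol; its middle eight tenths run from -0.7 kcal/mol to -0.1 kcal/mol: this step lies under the lower end of that span. Take the barrier at M06-2X/def2-TZVP of a next step computed alike and add the median of its class; the barrier at ωB97M-V/def2-TZVP should lie within 0.3 kcal/mol of that: in the class itself that held for eight of ten or more of the steps. If nothing is added, this step's barrier at M06-2X/def2-TZVP is 1.0 kcal/mol off the one at ωB97M-V/def2-TZVP; the sum with the median, 5.5 kcal/mol, is 0.6 kcal/mol off, outside the allowance. The 30 steps counted include this step.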